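As drawn, `c1coc([S@@:7]([S:2][CH3:1])=[O:4])c1>>[CH2:1]=[S:2].c1coc([S:7][OH:4])c1` places three groups on the sulfur S7: a furan ring bound through the ring carbon next to the ring oxygen, the doubly bonded oxygen O4, and the sulfur S2, whose other neighbour is the methyl carbon C1. As drawn, from left to right, this step is a syn elimination of a thiosulfinate over five centres, giving a thiocarbonyl compound and a sulfenic acid. In the thiosulfinate `[CH3:1][S:2][S@@:7](=[O:4])c1ccco1`, H1 is one of the three hydrogens on C1, and the chain from C1 to O4 runs through S2 and S7. H1 passes from C1 to O4: the H1-C1 bond breaks and the H1-O4 bond forms. The S2-S7 bond breaks, and the molecule parts into two products. The C1-S2 bond rises to a double bond in the thiocarbonyl compound `[CH2:1]=[S:2]`, a methylene end on S2. The sulfenic acid `[OH:4][S:7]c1ccco1` has O4 singly bound between S7 and H1. No structure was relaxed in a solvent model: each such model acts on the gas-phase geometries as they are; barriers are heights above the reactant at its lowest located minimum; all barriers rest on electronic energies from B3LYP-D3(BJ)/def2-SVP. For this step the calculation gives a barrier of 18.8 kcal/mol in a conductor-like polarizable continuum model of acetonitrile and of 18.5 kcal/mol in the SMD (solvation model based on density) continuum model of acetonitrile, and the shift is -0.3 kcal/mol. Taking the 96 counted steps of the class together, the median shift of the barrier is -0.5 kcal/mol; eight of ten lie between -0.7 kcal/mol and -0.3 kcal/mol; this step, itself counted, lies at the upper edge of that span. As for a further step of this class, to get the barrier in the SMD model of acetonitrile, take 0.5 kcal/mol off the one in the conductor-like model of acetonitrile, plus or minus 0.2 kcal/mol (so far does the span reach from its median); the margin speaks of the shift alone and leaves open whether either model is right. On the present step 18.8 kcal/mol less 0.5 kcal/mol comes out at 18.3 kcal/mol; in the SMD model of acetonitrile the calculation finds 18.5 kcal/mol; the two lie 0.2 kcal/mol apart, inside the margin; the barrier in the conductor-like model of acetonitrile, left as it is, lies 0.3 kcal/mol from the value computed in the SMD model of acetonitrile. Oxidised sulfur needs a larger basis than def2-SVP. On the same geometries the more reliable ωB97M-V/def2-TZVP puts this step's gas-phase barrier 11.9 kcal/mol higher than B3LYP-D3(BJ)/def2-SVP does.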